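As drawn in `CC(=O)[C:8]#[N+:5][O-:3].C[C:6]#[C:2]c1ccoc1>>CC(=O)[c:8]1[n:5][o:3][c:6](C)[c:2]1-c1ccoc1`, an acetyl group sits on C8 of the first molecule, while a methyl group sits on C6 and a furan ring on C2 of the second.

As drawn, from left to right, this step is a 1,3-dipolar cycloaddition of a nitrile oxide to an alkyne.

The left side holds two molecules. In `CC(=O)[C:8]#[N+:5][O-:3]` the chain of C8, N5 and O3 carries a formal positive charge on N5 and a formal negative charge on O3, and C8-N5 is drawn as a triple bond. In `C[C:6]#[C:2]c1ccoc1` C2-C6 is drawn as a triple bond, and its two ends bear different groups. The right side holds one molecule, `CC(=O)[c:8]1[n:5][o:3][c:6](C)[c:2]1-c1ccoc1`, an isoxazole in which C8, N5, O3, C6 and C2 make up a five-membered ring. Every atom of both reactants stands in this one product. Two bonds are new there. C8-C2 links the carbon bearing the acetyl group to the alkyne end bearing the furan ring, and these two groups stand on adjacent ring atoms in the product. O3-C6 links the oxygen of the nitrile oxide to the alkyne end bearing the methyl group. The drawing shows no bond as broken. It gives C8-N5 and C2-C6 as double bonds in the product, and N5 and O3 are drawn there as neutral atoms.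

The two reaction energies told here are taken between the separate, relaxed molecules of the two sides, as the product side's energy less the reactant side's; in this class two molecules become one; a single level serves throughout, B3LYP-D3(BJ)/def2-SVP in the gas phase, for geometries and harmonic frequencies too; each species counts as an ideal gas at 1 atm, 298.15 K. The electronic reaction energy of this step, -82.6 kcal/mol, becomes -62.2 kcal/mol in free energy: the correction amounts to +20.4 kcal/mol. By itself the entropy term is +17.3 kcal/mol: of two molecules' translation and rotation only one molecule's is left in the product; beside the entropy term stands +3.1 kcal/mol of zero-point energy and thermal enthalpy. Leaving the class aside and counting all 22,021 computed steps in which two molecules become one, none larger than 28 non-hydrogen atoms, the corrections centre on a median of +18.1 kcal/mol, with four in five between +16.1 kcal/mol and +19.7 kcal/mol; without a class to go by, the estimate is the electronic reaction energy plus 18.1 kcal/mol, give or take 2.0 kcal/mol. That margin comes from the classes counted, most of them cycloadditions, and does not hold for every class: many steps that join two molecules add only about 15 kcal/mol. In this class by itself 231 steps are counted: a median correction of +18.6 kcal/mol, with four in five from +17.1 kcal/mol to +20.4 kcal/mol; this step's own correction lies at the upper end of that range. Knowing the class sharpens the estimate: add 18.6 kcal/mol to the electronic reaction energy of a further step to reach the one in free energy, margin 1.8 kcal/mol, as far as that range reaches from the median; the margins told here describe the correction's spread, not the reaction energy's accuracy. The coarser rule, worked on this step, gives -64.5 kcal/mol where the calculation has -62.2 kcal/mol: 2.3 kcal/mol apart, outside the coarser rule's margin of 2.0 kcal/mol. By the class's median, -82.6 kcal/mol plus 18.6 kcal/mol, the estimate for this step is -64.0 kcal/mol: a gap of 1.8 kcal/mol to the computed -62.2 kcal/mol, inside the class's margin of 1.8 kcal/mol; here the class's rule comes nearer.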